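`Fc1cccc([C@H:8]([CH:6]=[CH2:3])[O:4][C:1]#[N:2])c1`

Bonds to make and break: N2-C3 forms, O4-C8 breaks. Four more bonds change order as drawn: C1-O4 rises to a double bond, C8-C6 rises to a double bond, N2-C1 goes from triple to double, and C6-C3 drops to a single bond. All of this belongs to the same step, and the reacting atoms N2, C1, O4, C8, C6 and C3 make up a ring of six atoms at the transition state.

The reactant is `[CH2:3]=[CH:6][C@H:8]([O:4][C:1]#[N:2])c1cccc(F)c1`. Its C8 is a stereocentre with four different partners: one hydrogen, the aryl ring, the oxygen O4 and the vinyl group. In that vinyl group, C6 carries one hydrogen and C3 is the terminal methylene. O4 bears the cyano group, whose carbon is C1 and whose nitrogen is N2. The aryl ring is a benzene ring with one fluorine, meta to the ring carbon attached to C8. The ring and its fluorine hold no reacting atom.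

The product is `[O:4]=[C:1]=[N:2][CH2:3]/[CH:6]=[CH:8]\c1cccc(F)c1`. The three atoms N2, C1 and O4 are still one chain, but it now hangs on the carbon skeleton by N2, at C3, and O4 is the free end: this is the isocyanate group. C3 is now a methylene between that nitrogen and C6. C6 and C8 each carry one hydrogen and are the two carbons of the alkene. The aryl ring stays on C8, with its fluorine still meta, and C8 is no longer a stereocentre. The alkene is drawn cis: the aryl ring on C8 and the methylene C3 on C6 stand on the same side.

For this reaction's class there is a card, counted over 48 reactions that we computed ourselves; as drawn, each is a [3,3]-sigmatropic rearrangement of an allylic cyanate or thiocyanate to an isocyanate or isothiocyanate, and each has a path that joins its two ends; all of them are computed here along the path that forms the new stereogenic double bond in the (Z) form, and start from an allyl cyanate or allyl thiocyanate. Energies are electronic energies at ωB97M-V/def2-TZVP//B3LYP-D3(BJ)/def2-SVP in the gas phase; a barrier counts from the minimum at the reactant end of the path. The card's barriers have a median of 17.6 kcal/mol; eight of ten lie between 14.2 kcal/mol and 19.8 kcal/mol. With each member left out in turn, the median of the others misses its barrier by 2.0 kcal/mol on the mean and comes within two kcal/mol for 67% of them. Made without this reaction, the estimate is 17.6 kcal/mol. The barrier from the calculation itself is 16.9 kcal/mol. That lies inside the span of the card's middle eight tenths. At 0.7 kcal/mol too high, the estimate's miss is smaller than the card's mean error of 2.0 kcal/mol. At the saddle point, N2-C3: between 2.40 Å and 2.65 Å in eight of ten of the card's reactions, 2.56 Å by the card's estimate, 2.56 Å in the calculation; O4-C8: between 1.97 Å and 2.13 Å in eight of ten of the card's reactions, 2.05 Å by the card's estimate, 2.04 Å in the calculation. Judged by how far the bond changes have come, the transition state is early.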